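In the step `CC(=O)[C:6]#[N+:1][O-:2].CC(=O)OC[C:4]#[C:5]C>>CC(=O)OC[c:4]1[o:2][n:1][c:6](C(C)=O)[c:5]1C`, an acetyl group sits on C6, the carbon end of the nitrile oxide, whose N1 bears a formal positive charge and O2 a formal negative charge. On the alkyne, C5 bears a methyl group and C4 an acetoxymethyl group, a methylene joined through oxygen to the carbonyl carbon of an acetate. The step drawn here, read from left to right, is a 1,3-dipolar cycloaddition of a nitrile oxide to an alkyne. Two bonds form. C6-C5 joins the nitrile oxide carbon to the alkyne carbon with the methyl group, and O2-C4 joins the terminal oxygen to the alkyne carbon with the acetoxymethyl group. C6-N1 and C5-C4, both triple bonds in the reactants, become double bonds in the Kekulé form of the product. The product is an isoxazole, a five-membered ring of O2, N1, C6, C5 and C4 that carries no formal charges. Gas phase, electronic energies, barriers from the separated molecules; the geometries come from B3LYP-D3(BJ)/def2-SVP. This step's barrier reads 15.1 kcal/mol at B3LYP/def2-SVP and 8.3 kcal/mol at B3LYP-D3(BJ)/def2-SVP, a move by -6.8 kcal/mol. For that change the class's median is -6.9 kcal/mol over 138 steps computed alike; eight of ten lie between -8.5 kcal/mol and -5.2 kcal/mol; this step lies inside that span. For a next step of this class computed alike: add the class's median to the barrier at B3LYP/def2-SVP and allow for 1.7 kcal/mol: in eight of ten or more of these steps the sum lay that near the barrier at B3LYP-D3(BJ)/def2-SVP. This step's own barriers, 15.1 kcal/mol at B3LYP/def2-SVP and 8.3 kcal/mol at B3LYP-D3(BJ)/def2-SVP, differ by 6.8 kcal/mol; once the median is added the distance is 0.1 kcal/mol (the sum: 8.2 kcal/mol): within the allowance. The 138 steps counted do not include this step.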